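`[Rh+2:5]<-1<-2<-3<-4(<-[n:1]5c(-c6cccc[cH:3]6)c(c(=O)n(C)c5N5CCCCC5)C#N)(<-[cH]5[cH]4[cH-]1[cH]2[cH]53)[O:2]C(=[O:6])C`

On both sides of the step, N1 and O2 stay on Rh5, and the substituents of the pyrimidinone ring, other than the aryl group, stand apart from the change. The step runs as follows: `[Rh+2:5]<-1<-2<-3<-4(<-[n:1]5c(-c6cccc[cH:3]6)c(c(=O)n(C)c5N5CCCCC5)C#N)(<-[cH]5[cH]4[cH-]1[cH]2[cH]53)[O:2]C(=[O:6])C>>[Rh+2:5]1<-2<-3<-4<-5(<-[O:2]=C(C)[OH:6])(<-[n:1]6c(-c7[c:3]1cccc7)c(c(n(c6N1CCCCC1)C)=O)C#N)<-[cH-]1[cH]5[cH]2[cH]4[cH]31`. The drawing shows a metalation of an aromatic carbon by rhodium, with the proton passed to a bound carboxylate. In the starting complex Rh5 bears cyclopentadienyl and acetate. The pyrimidinone ring carries the aryl group and the piperidine on the two carbons flanking N1, with a cyano group, a ring carbonyl and a methyl on its other nitrogen. C3 belongs to the aryl group, beside the carbon joined to the pyrimidinone, and carries H3. By the drawing, Rh5-C3 and H3-O6 form, and C3-H3 breaks. It is not drawn, but at the start C3 is in contact with Rh5. The source of structures and energies is the neural network potential OrbMol v2. The start is the form with one arm of the carboxylate free, and the cost of reaching it from the chelate is not counted. The whole carries one positive charge overall, and no counterion was included.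

The forecaster, given the structures, the kind of step and a remark on the starting form and no number, judged the start to be well advanced: N1 anchored the aryl group, C3 already touched Rh5, and the free carbonyl O6 of the acetate could swing toward H3, leaving only a proton transfer within the coordination sphere to pay for. It reasoned that an unsubstituted cyclopentadienyl ring donated less than a permethylated one and that the electron-poor, cyano-bearing pyrimidinone was a weak donor, so the cationic metal stayed electrophilic and acidified the C3-H3 bond, and it therefore looked for a small barrier. The piperidine beside N1 seemed likely to twist the framework a little, but it lay away from the changing bonds and did not enter the estimate. For the product it weighed a strong metal-aryl bond and a new metallacycle against the loss of the anionic oxygen donor, with the neutral acid still held through O2, and settled on a modest downhill change. It placed the saddle point early to central, with Rh5-C3 already near its bonded length and C3-H3 substantially stretched as the proton moved onto O6.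

OrbMol v2 approximates ωB97M-V/def2-TZVPD; a small network taught at that level on like steps corrected the electronic energies. Zero-point energy is not part of the electronic energies, while a hydrogen moves in this step. Energies are gas-phase electronic energy, measured from the starting minimum. This step has a barrier of 10.2 kcal/mol. A single starting conformer underlies the barrier. Counted from the start, the final form is 14.3 kcal/mol lower. In the final form, Rh5 carries C3 directly, which completes a metallacycle through N1, and the acetic acid stays on the metal through O2, with its new hydroxyl group on O6. Three bonds carry the change along the path. C3-H3 is 1.08 Å at the outset and 1.30 Å at the top. Rh5-C3 is 2.18 Å at the top, against 2.48 Å at the outset and 2.01 Å at the finish. H3-O6 passes from 1.33 Å at the top to 0.98 Å at the finish. The angle C3-H3-O6 measures 173° at the top. Rh5-N1 passes from 2.14 Å at the outset to 2.16 Å at the top and to 2.15 Å at the finish, and at the top Rh5-O2 stands at 2.08 Å; it is 2.05 Å at the outset and 2.15 Å at the finish. The angle O2-Rh5-C3 measures 93° at the top, and the angle N1-Rh5-C3 is 77° at the top and 79° at the finish. The earlier and later steps of the cycle were not computed.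

The forecast can now be read against these values. The guess of 7.0 kcal/mol for the barrier lay 3.2 kcal/mol too low. On the end minus the start the forecaster said -4.0 kcal/mol, which is 10.3 kcal/mol too high. On Rh5-C3 at the saddle the forecaster said 2.17 Å, which is 0.01 Å too short, and for C3-H3 at the transition state the forecast was 1.32 Å, 0.02 Å too long.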